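`C[BH-:5](C)[N+:1](C(F)(F)F)=[C:2](C)C`

Let us start with what you can read off the drawing. B5 carries two methyl groups and a hydrogen, H5, and it bears a formal negative charge. Its neighbour N1 carries a trifluoromethyl group and a formal positive charge. N1 is joined by a double bond to C2, and C2 carries two methyl groups. B5 and C2 are both neighbours of N1, and neither is joined to the other.

Here is the step as drawn: `C[BH-:5](C)[N+:1](C(F)(F)F)=[C:2](C)C>>C[B:5](C)[N:1](C(F)(F)F)[CH:2](C)C`. Now compare the two sides. What has moved? H5 stands on B5 on the left and on C2 on the right. H5-C2 forms and B5-H5 breaks, while C2-N1 drops to a single bond. The methyl groups stay where they are, and the trifluoromethyl group stays on N1. What about the formal charges? The right-hand side carries none. Count the bonds there: B5 has three, N1 has three and C2 has four.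

As drawn, from left to right, this step is a hydride shift from boron to carbon in the Lewis adduct of a borane and an imine. The step starts from the Lewis adduct of the borane and the imine, and the B-N bond stays; the saddle point and the path are computed here for that adduct alone, in the gas phase.

The drawing has given you all it can, and the remaining questions need energies and bond orders. We need energies now, and here the level is B3LYP-D3(BJ)/def2-SVP in the gas phase, energies are told in electronic energy and a barrier is measured from the minimum at the reactant end of the path, save where something else is named. For the bonds, charges are IAO charges and bond orders are Wiberg bond orders in the IAO basis.

So, how high is the barrier for this step? The climb comes out as a barrier of 14.4 kcal/mol at B3LYP-D3(BJ)/def2-SVP in the gas phase, in electronic energy, above the minimum at the reactant end of the path. Beside it stands a barrier of 15.5 kcal/mol at ωB97M-V/def2-TZVP//B3LYP-D3(BJ)/def2-SVP in the gas phase, in electronic energy, above the minimum at the reactant end of the path.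

Next you want the place on the path. Where does the transition state lie? The transition state lies at 16% of the stretch of the path in which the bonds change. And how far have the two bonds changed at that saddle point? At the transition state the two forming and breaking bonds stand, on average, at 12% of their change in bond order; under 40% counts as early and over 60% as late, so it is early; the per cent of the stretch measures something else, the place on the way. Along the path the bonds change in one stage.

Now put your finger on H5 and its two bonds, H5-C2 and B5-H5. The point at 26% of the stretch of the path in which the bonds change has an electronic energy at B3LYP-D3(BJ)/def2-SVP in the gas phase of 14.1 kcal/mol above the minimum at the reactant end of the path, with 1.88 Å for H5-C2 (bond order 0.15), 1.28 Å for B5-H5 (0.73).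

Keep your eye on H5 and move on along the path. The point at 95% of that stretch has an energy of -18.5 kcal/mol, with 1.12 Å for H5-C2 (bond order 0.87), 1.98 Å for B5-H5 (0.05).

Note that the point at 95% of that stretch is not the path's end: its energy stands 22.6 kcal/mol above the minimum at the product end of the path. The step carries a -41.1 kcal/mol reaction energy at B3LYP-D3(BJ)/def2-SVP in the gas phase, in electronic energy, between the minima at the two ends of the path.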